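What has to be made and what broken in `C[C:7]([CH3:2])=[C:1](C)[N-:3][N+:6]#[C:8]c1cc(F)cc(F)c1>>C[C:7](=[CH2:2])/[C:1](C)=[N:3]\[N:6]=[CH:8]\c1cc(F)cc(F)c1`? H2-C8 forms and H2-C2 breaks.

The step drawn here, read from left to right, is a [1,6] shift of hydrogen from a methyl group, cis to the dipole on the far carbon of the vinyl group, to the nitrile carbon of an N-vinyl nitrile imine, giving an azine.

This shift is one of two rival steps of this nitrile imine, and this calculation does not show it to beat the other, ring closure to a 4H-pyrazole.

Which atoms carry these bonds on the left? The reactant, `C[C:7]([CH3:2])=[C:1](C)[N-:3][N+:6]#[C:8]c1cc(F)cc(F)c1`, is the nitrile imine, and its drawing holds a formal minus charge on N3 and a formal plus charge on N6. C2 is the methyl carbon that carries H2, with two further hydrogens beside it. The far carbon of the vinyl group is C7, and the other vinyl carbon, bonded to N3, is C1. C8, the nitrile carbon, bears no hydrogen on this side; its one substituent is a phenyl ring with a fluorine at each meta position.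

How far apart do the two reacting carbons stand in the drawing? The chain from C2 to C8 runs through C7, C1, N3 and N6, six atoms with both ends counted.

What stands on the right? The product, `[CH2:2]=[C:7](C)/[C:1](C)=[N:3]\[N:6]=[CH:8]\c1cc(F)cc(F)c1`, is the azine, and its drawing holds no formal charge. C8 carries the former H2 on this side. C2 is a methylene end with two hydrogens.

Which other bonds differ between the two drawings? C2-C7 rises to a double bond. C7-C1 drops to a single bond. C1-N3 rises to a double bond. N6-C8, triple on the left, is double on the right.

A single level serves throughout, B3LYP-D3(BJ)/def2-SVP in the gas phase, for geometries and harmonic frequencies too; the class is one in which one molecule becomes another; both reaction energies are taken between the reactant and the product, each at its lowest located minimum, the reactant side's energy being taken off the product side's; 298.15 K, every species an ideal gas at 1 atm; the entropy term means minus the temperature times the entropy of the product side less that of the reactant side, so lost entropy shows as a plus.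

The correction of this step is +2.8 kcal/mol: its reaction energy is -21.8 kcal/mol in electronic energy and -19.0 kcal/mol in free energy.

Zero-point energy and thermal enthalpy give +0.2 kcal/mol of the correction, the entropy term +2.6 kcal/mol.

Over 17,607 computed steps of every class in which one molecule becomes another (up to 26 non-hydrogen atoms), the middle one of the corrections is +0.1 kcal/mol; four in five stay between -1.6 kcal/mol and +3.1 kcal/mol; without a class to go by, the rule by the count of molecules gives the estimate: the electronic reaction energy itself, with a margin of 3.0 kcal/mol.

In this class by itself 99 steps are counted: a median correction of +1.4 kcal/mol, with four in five from +0.6 kcal/mol to +2.5 kcal/mol; this step's own correction lies over that range.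

For a further step of the class: add 1.4 kcal/mol to its electronic reaction energy to obtain the one in free energy; margin 1.1 kcal/mol, and at least four in five of the counted corrections lie that near the median; the two margins come from how far the corrections scatter; the error of the level itself is in neither; the class's margin, 1.1 kcal/mol, is more than half of its median correction's 1.4 kcal/mol: the class's rule tells the sign of the correction rather than its size.

This step by the count of molecules: -21.8 kcal/mol unchanged, against -19.0 kcal/mol from the calculation, a gap of 2.8 kcal/mol, inside the count's margin of 3.0 kcal/mol.

By the class's median, -21.8 kcal/mol plus 1.4 kcal/mol, the estimate for this step is -20.4 kcal/mol: a gap of 1.4 kcal/mol to the computed -19.0 kcal/mol, outside the class's margin of 1.1 kcal/mol; of the two the class's rule lands nearer. On the same geometries the more reliable ωB97M-V/def2-TZVP gives this step an electronic reaction energy of -30.4 kcal/mol.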